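In `O=C1CC[N+:2](=[CH2:8])[N-:3]1.NC(=O)[CH:4]=[CH2:5]>>NC(=O)[C@H:4]1[CH2:8][N:2]2CCC(=O)[N:3]2[CH2:5]1`, the left-hand molecule is a five-membered ring bearing a carbonyl group. That carbonyl carbon is bonded to N3, which carries a formal negative charge. Next to N3 stands N2, which carries a formal positive charge and is joined by a double bond to the exocyclic methylene C8. In the right-hand molecule C4 bears the carbamoyl group, and C5 is a terminal methylene joined to C4 by a double bond. Here partner A is `[CH2:8]=[N+:2]1CCC(=O)[N-:3]1`, which bears N2, N3 and C8, and partner B is `[CH2:5]=[CH:4]C(N)=O`, which bears C4 and C5.

As drawn, from left to right, this step is a 1,3-dipolar cycloaddition of an azomethine imine to an alkene.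

Two bonds form, C8-C4 and N3-C5. C8-N2 and C4-C5, both drawn double, each drop to a single bond. The measure of a bond's progress in what comes next is its bond order, and bond orders are Wiberg bond orders in the IAO basis, at B3LYP-D3(BJ)/def2-SVP.

From these structures the forecaster reasoned that C8-C4 would lag at the substituted carbon C4. To the forecaster, C4 was not the best acceptor site. N3-C5 at the unsubstituted carbon C5 would then be further along. The forecaster thought that delocalization into the ring carbonyl made N3 a poor nucleophile, and that this should keep the difference moderate. The forecaster expected C8-C4 to be the longer of the two partial bonds at the transition state. The forecaster reasoned that partner A would react readily with an electron-poor alkene such as partner B.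

The calculation places the forming bonds at lengths of 2.24 Å for C8-C4 and 2.05 Å for N3-C5 at the transition state. The forecast of 2.32 Å for C8-C4 turned out 0.08 Å too long, which counts as a hit. On the other forming bond, the forecast of 2.22 Å for N3-C5 turned out 0.17 Å too long. The finished bonds stand at C8-C4 at 1.54 Å at the product end of the path and N3-C5 at 1.44 Å.

How far have the bonds come at the saddle point? The forming bonds carry a bond order of 0.35 for C8-C4 at the transition state and a bond order of 0.42 for N3-C5. In terms of progress, C8-C4 has covered 34% of the way to its product bond order, and N3-C5 has covered 40% of the way to its product bond order. The blind forecast that N3-C5 would be further along than C8-C4 at the transition state has the numbers leaning its way: they put N3-C5 ahead, though not by enough on every measure for a firm call. The two drawn double bonds stand at a bond order of 1.40 for C8-N2 at the transition state and a bond order of 1.43 for C4-C5. The two forming bonds have made 37% of their change in bond order on average, and this is an early transition state. The path runs in one stage, and along the path N3-C5 and C8-C4 change together.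

Energies now enter. Unless something else is named, barriers are counted from the separated molecules and given in electronic energy, in the gas phase, at ωB97M-V/def2-TZVP//B3LYP-D3(BJ)/def2-SVP. What does it cost to bend each partner into shape? The electronic distortion energy of partner A at B3LYP-D3(BJ)/def2-SVP in the gas phase, 12.4 kcal/mol, is larger than that of partner B, 9.7 kcal/mol. Against that cost stands an electronic interaction energy of -23.8 kcal/mol between the two distorted partners at the transition state at B3LYP-D3(BJ)/def2-SVP in the gas phase.

How high is the step? The calculation gives a barrier of 3.0 kcal/mol above the separated molecules, in electronic energy at ωB97M-V/def2-TZVP//B3LYP-D3(BJ)/def2-SVP in the gas phase. The blind forecast of 11.5 kcal/mol for the barrier in electronic energy above the separated molecules at ωB97M-V/def2-TZVP//B3LYP-D3(BJ)/def2-SVP in the gas phase turned out 8.5 kcal/mol too high. The step ends with a reaction energy of -44.7 kcal/mol between the separate, relaxed molecules of the two sides, in electronic energy at ωB97M-V/def2-TZVP//B3LYP-D3(BJ)/def2-SVP in the gas phase.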